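`CC[C@@]1(C)C[C@H:2]2[CH:4]=[N:3][C@@H:7]1[N:8]=[N:5]2`

What barrier does the step below have at each of three levels of theory, and how far do the levels differ?

C7 carries N3 and N8 and stands next to the quaternary ring carbon with its methyl and ethyl groups. C2 carries C4 and N5 and stands next to a ring methylene. Three bridges of two atoms each join C2 and C7: C4 with N3, N5 with N8, and the methylene with the quaternary carbon. The reaction as drawn is `CC[C@@]1(C)C[C@H:2]2[CH:4]=[N:3][C@@H:7]1[N:8]=[N:5]2>>CC[C@@]1(C)C[CH:2]=[CH:4][N:3]=[CH:7]1.[N:5]#[N:8]`.

The step drawn here, read from left to right, is a retro-Diels-Alder loss of dinitrogen from the bicyclic adduct of an azine and an alkene. C2-N5 and N8-C7 break. C2-C4 rises to a double bond, C7-N3 rises to a double bond, and N3-C4 drops to a single bond. N5-N8 rises to a triple bond and leaves the ring system as `N#N`. What stays behind is a six-membered ring, `CC[C@]1(C)C=NC=CC1`.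

The saddle point and the minima on both sides were optimised at B3LYP-D3(BJ)/def2-SVP, and every other level here is a single point on those geometries. How high is the barrier at the geometry's own level, what do the other two levels give, and how large is each shift? What follows is electronic energy at B3LYP-D3(BJ)/def2-SVP in the gas phase wherever nothing else is named, with each barrier counted from the reactant at its lowest located minimum.

In the calculation, the step has a barrier of 8.2 kcal/mol in electronic energy above the reactant at its lowest located minimum at B3LYP-D3(BJ)/def2-SVP in the gas phase. The next level gives a barrier of 7.2 kcal/mol in electronic energy above the reactant at its lowest located minimum at B3LYP-D3(BJ)/def2-TZVP//B3LYP-D3(BJ)/def2-SVP in the gas phase. The last of the three gives a barrier of 11.2 kcal/mol in electronic energy above the reactant at its lowest located minimum at PBE0-D3(BJ)/def2-TZVP//B3LYP-D3(BJ)/def2-SVP in the gas phase.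

Now the energy of the whole step, in the same order of levels. The step comes with a reaction energy in electronic energy between the separate, relaxed molecules of the two sides at B3LYP-D3(BJ)/def2-SVP in the gas phase that comes to -30.1 kcal/mol. Next stands a reaction energy in electronic energy between the separate, relaxed molecules of the two sides at B3LYP-D3(BJ)/def2-TZVP//B3LYP-D3(BJ)/def2-SVP in the gas phase that comes to -36.2 kcal/mol. Then comes a reaction energy in electronic energy between the separate, relaxed molecules of the two sides at PBE0-D3(BJ)/def2-TZVP//B3LYP-D3(BJ)/def2-SVP in the gas phase that comes to -26.1 kcal/mol.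

What remains is the size of each shift against the geometry's own level. In the same order, set against B3LYP-D3(BJ)/def2-SVP, B3LYP-D3(BJ)/def2-TZVP//B3LYP-D3(BJ)/def2-SVP lowers the barrier, counted from the reactant at its lowest located minimum, by 1.1 kcal/mol, both in electronic energy in the gas phase. Then, set against B3LYP-D3(BJ)/def2-SVP, PBE0-D3(BJ)/def2-TZVP//B3LYP-D3(BJ)/def2-SVP raises the barrier, counted from the reactant at its lowest located minimum, by 2.9 kcal/mol, both in electronic energy in the gas phase.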